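`O=[CH:3][O:5][CH:8](O)O`

Which bonds among C3, O5, C8 and H8 have to be made and broken in `O=[CH:3][O:5][CH:8](O)O>>O[C:8](O)=[O:5].O=[CH2:3]`? This step is classed by the bonds that change in it: a carbon-hydrogen bond forms, a carbon-hydrogen bond breaks, a carbon-oxygen bond breaks and a carbon-oxygen single bond becomes a double bond; the other members are steps that start from one molecule, taken from two public data sets and computed anew, that share this pattern. The sorting looks at the changing bonds and at which of them share an atom, at nothing beyond in the molecule; the members hold up to 9 non-hydrogen atoms.

What do you have on the left of the arrow? You have one molecule, a formate ester, and its two central carbons are joined through the bridging oxygen O5. What sits at C3? This formyl carbon carries a doubly bonded oxygen, one hydrogen and O5. And at C8? You find four single bonds here: one to O5, two to hydroxyl groups and one to H8. Now follow H8, the atom that has to change partners. It starts on C8 and ends on C3: C8-H8 breaks and C3-H8 forms. The bridge comes apart at its formyl end, where C3-O5 breaks, while C8-O5 rises to a double bond. Which ring should you picture at the saddle point? The reacting atoms C3, O5, C8 and H8 form a ring of four atoms there. What comes out? Two molecules do. C3 now bears two hydrogens and belongs to formaldehyde, `C=O`. C8 belongs to carbonic acid, `[O:5]=[C:8](O)O`, with O5 as its new carbonyl oxygen.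

Both barriers are electronic energies in the gas phase, counted from the minimum at the reactant end of the path, on geometries from B3LYP-D3(BJ)/def2-SVP. Between M06-2X/def2-TZVP and ωB97M-V/def2-TZVP this step's barrier moves by -1.7 kcal/mol: from 60.2 kcal/mol to 58.5 kcal/mol. Among the 64 steps of its class computed alike the median move is -2.3 kcal/mol; between -2.9 kcal/mol and -1.5 kcal/mol lie eight of ten: this step lies inside that span. With the median of the class added, the barrier at M06-2X/def2-TZVP met the one at ωB97M-V/def2-TZVP within 0.8 kcal/mol in eight of ten or more of the counted steps; the same sum and allowance serve for a next step computed alike. With nothing added this step's barriers at M06-2X/def2-TZVP and at ωB97M-V/def2-TZVP lie 1.7 kcal/mol apart; once the median is added the distance is 0.6 kcal/mol (the sum: 57.9 kcal/mol): within the allowance. This step is one of the 64 steps counted.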